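`[cH:1]1[cH:8][n:4][n:6][cH:2][n:5]1.CC(C)/[CH:7]=[CH:11]/C>>CC(C)[C@@H:7]1[C@H:2]2[N:6]=[N:4][C@H:8]([CH:1]=[N:5]2)[C@H:11]1C`

`[cH:1]1[cH:8][n:4][n:6][cH:2][n:5]1.COB(OC)/[CH:7]=[CH:11]/C>>COB(OC)[C@@H:7]1[C@H:2]2[N:6]=[N:4][C@H:8]([CH:1]=[N:5]2)[C@H:11]1C`

The two reactions shown share their class: either one, taken from left to right as drawn, is a Diels-Alder reaction of an azine with an alkene or allene.

Single change between the two: the group on C7 is isopropyl in the isopropyl member and dimethoxyboryl in the dimethoxyboryl member. Left-hand side, both members: two separate molecules, a six-membered ring holding three nitrogens and three carbons, plus an alkene. Ring order is C1, C8, N4, N6, C2, N5; the alkene's double bond is between C7 and C11. Right-hand side: one bicyclic molecule. C2 and C8 are its bridgeheads, linked through three two-atom bridges: N6 and N4, N5 and C1, C7 and C11. New on the right are two bonds, C8-C11 and C2-C7. No atom pair loses its bond outright. C7-C11 drops to a single bond, and so do C8-N4, N6-C2, C1-C8 and C2-N5, the four ring bonds at C8 and C2. N4-N6 rises to a double bond, and so does C1-N5. Now the group's place. On the left it is bonded straight to C7, one end of the alkene, so it sits on an atom whose bonds change. On the right it is on C7 again, now a bridge atom bonded to the bridgehead C2 through the new C2-C7 bond.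

A difference of 1.0 kcal/mol or less is too close to call; above that, the lower reaction energy is the more negative or less positive one; reactants and products keep the structures optimised at B3LYP-D3(BJ)/def2-SVP, at whichever level their energy is computed; one definition serves both members: right-hand side less left-hand side, taken between the separate, relaxed molecules of the two sides; only the level changes; the reaction energies stay electronic and in the gas phase.

At M06-2X/def2-TZVP the isopropyl member shows a reaction energy of -16.3 kcal/mol, the dimethoxyboryl member one of -13.8 kcal/mol: a difference of 2.5 kcal/mol, and the isopropyl member lies lower.

The reaction energies at ωB97M-V/def2-TZVP are -19.0 kcal/mol (the isopropyl member) and -16.9 kcal/mol (the dimethoxyboryl member); the isopropyl member's reaction energy is the lower of the two, by 2.1 kcal/mol.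

The dimethoxyboryl member's reaction energy less the isopropyl member's equals the energy of an exchange on paper, in which the dimethoxyboryl member's reaction runs forwards and the isopropyl member's backwards.

The step from M06-2X/def2-TZVP to ωB97M-V/def2-TZVP changes the reaction energy of the isopropyl member by -2.7 kcal/mol and that of the dimethoxyboryl member by -3.1 kcal/mol; that takes the difference from +2.5 kcal/mol to +2.1 kcal/mol: a change of 0.4 kcal/mol.

Within the class (319 counted pairs from 277 reactions), the median sizes are 2.9 kcal/mol for the shift of a reaction energy and 0.3 kcal/mol for the change of a difference; in eight pairs out of ten the change stays at 0.7 kcal/mol or less; a lower member is named at M06-2X/def2-TZVP in 234 pairs; at ωB97M-V/def2-TZVP that member stays lower in 206, gives way in none, and the call is too close in 28; the pairs counted for the class include this pair.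

Looking ahead to the next pair of this class, no correction is applied: the difference at M06-2X/def2-TZVP is taken over at ωB97M-V/def2-TZVP, and eight times out of ten that misses by 0.7 kcal/mol or less; the lower member stays the lower in 206 of 234 pairs that can be ranked; one reaction energy alone shifts by 2.9 kcal/mol in the median, at least double the 0.3 kcal/mol of a difference; what is measured is the change of level, not the error of either level.

The rule, applied to this pair, misses by 0.4 kcal/mol, within the 0.7 kcal/mol allowed; the ranking is the same both times: the isopropyl member lies lower at M06-2X/def2-TZVP and at ωB97M-V/def2-TZVP.

How often such an estimate holds was counted on some computed cases of the class; for further cases it may hold less often.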